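Start with what the drawing itself can tell: `O=[C:7]1[CH:8]=[CH:6][C@@H:5]1F>>O=[C:7]=[CH:8]/[CH:6]=[CH:5]\F`. On the left stands a four-membered ring of C7, C8, C6 and C5. C7 carries the carbonyl oxygen, C5 carries the fluorine and a hydrogen, and C8 and C6 each carry a hydrogen and share the ring's double bond. The fluorine therefore stands on the ring carbon directly next to the carbonyl carbon. Those two neighbours are exactly the atoms that part company: C7-C5 breaks. On the right the ring is gone, with the oxygen at one end of an open chain and the fluorine at the other. Reading the right side against the left, C7-C8 rises to a double bond, C6-C5 rises to a double bond, and C8-C6 drops to a single bond.

The step drawn here, read from left to right, is an electrocyclic ring opening of a cyclobutenone to a vinylketene.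

A careful reader now asks what any energy for this step rests on. Where do the structures come from? The saddle point and the minima on both sides were optimised at B3LYP-D3(BJ)/def2-SVP, and every other level here is a single point on those geometries. Before any number, the convention has to be fixed. Unless something else is named, an energy here is an electronic energy at B3LYP-D3(BJ)/def2-SVP in the gas phase and a barrier is counted from the reactant at its lowest located minimum.

How far does the barrier of this one saddle point differ from level to level? In which direction does it shift at each of them? Nothing in the drawing can answer either question, so each level has to be asked in turn.

Take first a level that keeps the name of the functional and changes the basis set. Set against B3LYP-D3(BJ)/def2-SVP, B3LYP-D3(BJ)/def2-TZVP//B3LYP-D3(BJ)/def2-SVP moves the barrier, counted from the reactant at its lowest located minimum, by 0.6 kcal/mol: the two values count as about the same; both barriers are in electronic energy in the gas phase.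

What happens under a second functional, tried with two basis sets? Set against B3LYP-D3(BJ)/def2-SVP, M06-2X/6-311+G(d,p)//B3LYP-D3(BJ)/def2-SVP raises the barrier, counted from the reactant at its lowest located minimum, by 3.0 kcal/mol; both barriers are in electronic energy in the gas phase. With the other basis set, set against B3LYP-D3(BJ)/def2-SVP, M06-2X/def2-TZVP//B3LYP-D3(BJ)/def2-SVP raises the barrier, counted from the reactant at its lowest located minimum, by 2.9 kcal/mol; both barriers are in electronic energy in the gas phase.

One level remains, and it brings a third functional. Set against B3LYP-D3(BJ)/def2-SVP, ωB97X-D/def2-TZVP//B3LYP-D3(BJ)/def2-SVP raises the barrier, counted from the reactant at its lowest located minimum, by 4.3 kcal/mol; both barriers are in electronic energy in the gas phase.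

Shifts alone leave the values themselves open, so what are the barriers, level by level, in the same order? The ring opening starts from a barrier that comes to 33.9 kcal/mol above the reactant at its lowest located minimum, in electronic energy at B3LYP-D3(BJ)/def2-SVP in the gas phase. Next stands a barrier that comes to 33.3 kcal/mol above the reactant at its lowest located minimum, in electronic energy at B3LYP-D3(BJ)/def2-TZVP//B3LYP-D3(BJ)/def2-SVP in the gas phase. The second functional brings a barrier that comes to 36.9 kcal/mol above the reactant at its lowest located minimum, in electronic energy at M06-2X/6-311+G(d,p)//B3LYP-D3(BJ)/def2-SVP in the gas phase. Its other basis set brings a barrier that comes to 36.8 kcal/mol above the reactant at its lowest located minimum, in electronic energy at M06-2X/def2-TZVP//B3LYP-D3(BJ)/def2-SVP in the gas phase. The third functional closes the series with a barrier that comes to 38.2 kcal/mol above the reactant at its lowest located minimum, in electronic energy at ωB97X-D/def2-TZVP//B3LYP-D3(BJ)/def2-SVP in the gas phase.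

One question is still open, and it concerns the two ends of the step. What separates the ring from the open chain at each level? The series opens with a reaction energy that comes to -9.5 kcal/mol between the reactant and the product, each at its lowest located minimum, in electronic energy at B3LYP-D3(BJ)/def2-SVP in the gas phase. Next stands a reaction energy that comes to -10.2 kcal/mol between the reactant and the product, each at its lowest located minimum, in electronic energy at B3LYP-D3(BJ)/def2-TZVP//B3LYP-D3(BJ)/def2-SVP in the gas phase. The second functional brings a reaction energy that comes to -7.1 kcal/mol between the reactant and the product, each at its lowest located minimum, in electronic energy at M06-2X/6-311+G(d,p)//B3LYP-D3(BJ)/def2-SVP in the gas phase. Its other basis set brings a reaction energy that comes to -8.0 kcal/mol between the reactant and the product, each at its lowest located minimum, in electronic energy at M06-2X/def2-TZVP//B3LYP-D3(BJ)/def2-SVP in the gas phase. The third functional closes the series with a reaction energy that comes to -5.8 kcal/mol between the reactant and the product, each at its lowest located minimum, in electronic energy at ωB97X-D/def2-TZVP//B3LYP-D3(BJ)/def2-SVP in the gas phase.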